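`COc1cccc([C:2]2=[C:6](C(F)(F)F)[CH2:9][C:7](=[O:3])[CH2:5]2)c1>>COc1cccc([C:2]([C:6](C(F)(F)F)=[CH2:9])=[CH2:5])c1.[C-:7]#[O+:3]`

`CCC[C:2]1=[C:6](C(F)(F)F)[CH2:9][C:7](=[O:3])[CH2:5]1>>CCC[C:2]([C:6](C(F)(F)F)=[CH2:9])=[CH2:5].[C-:7]#[O+:3]`

The two reactions drawn here belong to one class: read from left to right, each is a cheletropic loss of carbon monoxide from a cyclic ketone to a diene.

The 3-methoxyphenyl member and the propyl member share one ring: each reactant is a five-membered cyclic ketone with one carbon-carbon double bond in the ring. Going round it, C7 carries the carbonyl oxygen O3 and stands between the two methylene carbons C5 and C9; C5 is joined to C2, C9 is joined to C6, and C2 and C6 are the doubly bonded pair. In both members C6 bears a trifluoromethyl group. The bonds C9-C7 and C5-C7 break, and no bond forms between atoms that were apart. C7 departs with O3 as carbon monoxide. C9-C6 rises to a double bond, C2-C5 rises to a double bond, C7-O3 rises to a triple bond, and C6-C2 drops to a single bond.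

The one group that differs stands on C2: a 3-methoxyphenyl ring in the one member, a propyl chain in the other. C2 keeps its three neighbours and has no bond to C7. It is next to C5, one of the two carbons that part from C7, and it is an end of both C2-C5 and C6-C2. Each reaction gives carbon monoxide and an open-chain diene with methylene ends at C5 and C9, the trifluoromethyl group on C6 and the varied group on C2.

Each structure is the one optimised at B3LYP-D3(BJ)/def2-SVP, whatever the level of its energy; the kind of energy and the medium stay the same throughout: electronic energy, in the gas phase; a barrier means, for both members, the height above the reactant at its lowest located minimum; no lower barrier is named where the two lie within 1.0 kcal/mol.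

The 3-methoxyphenyl member comes to a barrier of 57.5 kcal/mol at B3LYP/def2-SVP, the propyl member to one of 56.1 kcal/mol; the gap is 1.4 kcal/mol, and the lower barrier is the propyl member's.

At B3LYP-D3(BJ)/def2-SVP the calculation gives 55.9 kcal/mol for the 3-methoxyphenyl member and 54.7 kcal/mol for the propyl member; the propyl member's is the lower by 1.2 kcal/mol.

Set against B3LYP/def2-SVP, B3LYP-D3(BJ)/def2-SVP moves the 3-methoxyphenyl member's barrier by -1.6 kcal/mol and the propyl member's by -1.4 kcal/mol; with its sign, as the propyl member's barrier less the 3-methoxyphenyl member's, the gap reads -1.4 kcal/mol and then -1.2 kcal/mol: a move of 0.2 kcal/mol.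

Across 320 counted pairs of 264 reactions in this class, barriers move by 1.0 kcal/mol in the median, gaps by 0.3 kcal/mol, each taken without its sign; in eight of ten pairs the gap moves by 0.6 kcal/mol at most; the order that is called at B3LYP/def2-SVP, in 129 pairs, stands at B3LYP-D3(BJ)/def2-SVP in 110, is turned round in none and is too close to call in 19; this pair is among those counted.

With a further pair of the class in view, the gap at B3LYP-D3(BJ)/def2-SVP is usually found within 0.6 kcal/mol of the gap at B3LYP/def2-SVP; against a gap's 0.3 kcal/mol, a barrier's own median move is 1.0 kcal/mol: twice as much or more; how true either level is lies outside these numbers.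

For this pair the gap's move is 0.2 kcal/mol: within the 0.6 kcal/mol that covers eight cases of ten; the order of the two holds, with the propyl member the lower at B3LYP/def2-SVP as at B3LYP-D3(BJ)/def2-SVP.

How often such an estimate holds was counted on some computed cases of the class; for further cases it may hold less often.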